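`CC(=O)[N-:2]/[N+:5](C)=[N:9]/C1CC1.C[CH:8]=[CH2:1]`

Bonds to make: N9-C1 and N2-C8, in `CC(=O)[N-:2]/[N+:5](C)=[N:9]/C1CC1.C[CH:8]=[CH2:1]>>CC(=O)[N:2]1[N:5](C)[N:9](C2CC2)[CH2:1][C@@H:8]1C`. As drawn, from left to right, this step is a 1,3-dipolar cycloaddition of an azimine to an alkene.

Reading the azimine along its chain of three nitrogens: N2 is the end with the formal negative charge, and it carries an acetyl group. N5 is the middle atom, with the formal positive charge and a methyl group, and it is double-bonded to N9. N9 is the other end, and it carries a cyclopropyl group. The alkene is propene: C1 is its methylene end, and C8 is the carbon with the methyl group and one hydrogen. Note for later: N9-C1 is the new bond at the methylene end, and N2-C8 is the new bond at the methyl-bearing carbon. N9-N5 drops to a single bond, and C1-C8 drops to a single bond. The product is a five-membered ring of N2, N5, N9, C1 and C8, with both formal charges gone and a stereocentre at C8.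

As its zero a barrier has the separated molecules; the geometries are those optimised in the gas phase, and a solvent model enters by single-point energies on them; all barriers rest on electronic energies from B3LYP-D3(BJ)/def2-SVP. This step has a barrier of 10.7 kcal/mol in a conductor-like polarizable continuum model of acetonitrile and one of 10.4 kcal/mol in the SMD (solvation model based on density) continuum model of acetonitrile, and the shift is -0.3 kcal/mol. Taking the 224 counted steps of the class together, the barrier shifts by a median of -0.7 kcal/mol, in eight of ten steps by -1.2 kcal/mol to -0.3 kcal/mol; this step is one of the counted; it lies at the upper edge of that span. Should a further step of the class come up, the estimate of the barrier in the SMD model of acetonitrile is the value in the conductor-like model of acetonitrile less 0.7 kcal/mol; the margin that goes with the estimate is 0.5 kcal/mol, the span's greatest distance from the median; the margin is on the shift alone, not on how true either model is; at 0.5 kcal/mol the margin is over half of the median's 0.7 kcal/mol: the rule says which way the barrier shifts rather than how far. Worked through for this step, 10.7 kcal/mol less 0.7 kcal/mol equals 10.0 kcal/mol; computed in the SMD model of acetonitrile, the barrier is 10.4 kcal/mol, and that leaves 0.4 kcal/mol, inside the margin; had nothing been taken off, only 0.3 kcal/mol would lie between the two: this step is served better without the rule. This step's numbers are for its endo transition state.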